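Two bonds have to be made in `C[C:3](C)=[S+:1][O-:6].O=C/[CH:7]=[CH:5]/c1ccco1>>C[C:3]1(C)[S:1][O:6][C@@H:7](C=O)[C@@H:5]1c1ccco1`, C3-C5 and O6-C7, and none has to be broken outright: C3-S1 drops to a single bond, and C5-C7 drops to a single bond. The left-hand partner is a chain of three atoms. C3 carries two methyl groups and is double-bonded to S1, S1 is single-bonded to O6, and the formal charges are plus on S1 and minus on O6. The right-hand partner is an alkene with a formyl group on C7 and a furan ring on C5, attached through the ring carbon next to the ring oxygen. These two groups are drawn trans across the C5-C7 double bond.

The connections can be read straight from the labels. The carbon end of the chain, C3, bonds to C5, the alkene carbon with the furan ring. The oxygen end, O6, bonds to C7, the alkene carbon with the formyl group. Each alkene carbon thus gains one new bond, and the pi bond between them goes; the pi bond between C3 and S1 goes as well. The product is a saturated ring of five atoms, running C3, S1, O6, C7, C5 and back to C3. S1 stands in it with two single bonds, to C3 and O6, and the drawn product carries no formal charges. The two methyl groups stay on C3, the formyl group stays on C7 and the furan ring stays on C5. All of these substituents stand outside the new ring, and C5 and C7 are drawn as stereocentres, each with one hydrogen.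

The drawing alone gives no shape for the passage between these structures. The optimised saddle point is endo, with the formyl group s-trans to the C5-C7 double bond, and its reacting atoms form a ring of five atoms. C3-C5 and O6-C7 both form in the same step. How high is this saddle point?

No structure was relaxed in a solvent: each number there rests on single points at the gas-phase geometries and is set against the gas phase; energies are electronic, at B3LYP-D3(BJ)/def2-SVP, the barrier counted from the complex of the two partners; 0.5 kcal/mol or less counts as about the same. The calculation finds a barrier of 22.8 kcal/mol in the gas phase for this step. Acetonitrile raises the barrier by 2.7 kcal/mol in the conductor-like model and raises it by 2.2 kcal/mol in SMD. Toluene raises the barrier by 1.3 kcal/mol in the conductor-like model and raises it by 1.1 kcal/mol in SMD. Of the two solvents in the conductor-like model, acetonitrile gives the higher barrier, by 1.4 kcal/mol. By charge is meant the IAO charge. The labelled atoms are C3, the carbon bearing the two methyl groups, then S1, O6 and the alkene carbons C5 and C7; at them C3-C5 and O6-C7 form, C3-S1 drops to a single bond, C5-C7 drops to a single bond, and S1-O6 is drawn single on both sides. At the transition state the labelled atoms bear 0.55 e less charge, signs aside, than at the reactant end of the path. Take 100 steps computed alike whose labelled atoms bear over 0.10 e less charge, signs aside, at the transition state: acetonitrile in the conductor-like model lowers the barrier in 31 of them, leaves it about the same in 35 and raises it in 34; this step is among the 34 with the higher barrier; in SMD acetonitrile raises this step's barrier. A basis as small as def2-SVP describes oxidised sulfur poorly. With the geometries unchanged, a better level, ωB97M-V/def2-TZVP, gives this step a gas-phase barrier of 31.5 kcal/mol.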